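I start with the drawing: `[CH:4]#[N+:3][CH2-:1].C1CC([CH:8]=[CH2:7])C1>>C1CC([C@H:8]2[CH2:1][N:3]=[CH:4][CH2:7]2)C1`. On the left partner, C4 carries one hydrogen and a triple bond to N3. N3 bears the formal plus charge. C1 is a methylene end on N3, and it bears the formal minus charge. On the other partner, C7 is a bare methylene end. C8 carries one hydrogen and the cyclobutane ring. Two bonds form, C4-C7 and C1-C8. C7-C8 drops to a single bond, and N3-C4 drops to a double bond. The product holds a five-membered ring with one nitrogen in it. The cyclobutane ring stays on C8.

As drawn, from left to right, this step is a 1,3-dipolar cycloaddition of a nitrile ylide to an alkene.

I have three questions now. How high is the barrier of this step? From which starting point do I count it? How far does the number move with the level of theory and with a solvent continuum?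

I need a convention before any energy. What follows is electronic energy at ωB97M-V/def2-TZVP on geometries from B3LYP-D3(BJ)/def2-SVP in the gas phase, with each barrier counted from the separated molecules, wherever nothing else is named.

The calculation finds a barrier of 7.8 kcal/mol in electronic energy above the separated molecules at ωB97M-V/def2-TZVP//B3LYP-D3(BJ)/def2-SVP in the gas phase. I commit to that as my starting number.

Now the starting point of the count. The two partners also form a complex, and that minimum is a second zero. The same saddle point carries a barrier of 11.7 kcal/mol in electronic energy above the complex of the two partners at ωB97M-V/def2-TZVP//B3LYP-D3(BJ)/def2-SVP in the gas phase. I check the gap between the zeros on the level of the geometries. Counted from the complex of the two partners the barrier in electronic energy at B3LYP-D3(BJ)/def2-SVP in the gas phase is 4.8 kcal/mol higher than counted from the separated molecules. One caution: in a basis of this size each partner borrows the other's basis functions once the two are close, which lowers the complex and the transition state by a few kcal/mol against the separated molecules (basis-set superposition).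

I close that question and turn to the level of theory. My structures stay untouched for this part. With the saddle point and the minima on both sides kept as optimised at B3LYP-D3(BJ)/def2-SVP, the barrier in electronic energy above the separated molecules in the gas phase comes to 5.0 kcal/mol at B3LYP-D3(BJ)/def2-SVP, 5.2 kcal/mol at M06-2X/6-31G(d), 5.1 kcal/mol at PBE0-D3(BJ)/def2-TZVP, 7.1 kcal/mol at ωB97X-D/def2-SVP and 7.8 kcal/mol at ωB97M-V/def2-TZVP. I pair each level with the geometry's own. From B3LYP-D3(BJ)/def2-SVP to M06-2X/6-31G(d)//B3LYP-D3(BJ)/def2-SVP the barrier, counted from the separated molecules, moves by 0.2 kcal/mol: the two values count as about the same; both barriers are in electronic energy in the gas phase. Then the next pair: from B3LYP-D3(BJ)/def2-SVP to PBE0-D3(BJ)/def2-TZVP//B3LYP-D3(BJ)/def2-SVP the barrier, counted from the separated molecules, moves by 0.1 kcal/mol: the two values count as about the same; both barriers are in electronic energy in the gas phase. And the last pair: from B3LYP-D3(BJ)/def2-SVP to ωB97X-D/def2-SVP//B3LYP-D3(BJ)/def2-SVP the barrier, counted from the separated molecules, rises by 2.1 kcal/mol; both barriers are in electronic energy in the gas phase.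

The medium comes last. How far does a solvent continuum move the barrier? I begin with one solvent: at B3LYP-D3(BJ)/def2-SVP, in electronic energy, a conductor-like polarizable continuum model of toluene in place of the gas phase raises the barrier, counted from the separated molecules, by 1.2 kcal/mol. I keep that solvent and swap the model: at B3LYP-D3(BJ)/def2-SVP, in electronic energy, the SMD (solvation model based on density) continuum model of toluene in place of the gas phase moves the barrier, counted from the separated molecules, by 0.9 kcal/mol: the two values count as about the same. I swap the solvent: at B3LYP-D3(BJ)/def2-SVP, in electronic energy, a conductor-like polarizable continuum model of acetonitrile in place of the gas phase raises the barrier, counted from the separated molecules, by 2.2 kcal/mol. I keep this one and swap the model again: at B3LYP-D3(BJ)/def2-SVP, in electronic energy, the SMD (solvation model based on density) continuum model of acetonitrile in place of the gas phase raises the barrier, counted from the separated molecules, by 1.8 kcal/mol.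

Where does the step lead? I note a reaction energy of -65.9 kcal/mol in electronic energy between the minima at the two ends of the path at B3LYP-D3(BJ)/def2-SVP in the gas phase. I end on a reaction energy of -72.9 kcal/mol in electronic energy between the minima at the two ends of the path at ωB97M-V/def2-TZVP//B3LYP-D3(BJ)/def2-SVP in the gas phase.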